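The reaction as drawn is `c1c(ccc2c1N(CC)C(C)(NC2=O)C)-n1c([nH]c2[n:6]cccc21)=O.[CH3:1][Br:8]>>c1ccc2n(-c3ccc4c(N(CC)C(C)(C)NC4=O)c3)c([nH]c2[n+:6]1[CH3:1])=O.[Br-:8]`.

N6 is a ring nitrogen with no hydrogen on it in the substrate. One ring neighbour of N6 carries a hydrogen; the other is a fusion carbon that also bears the ring nitrogen with a hydrogen, and that nitrogen is joined to the carbonyl group. In the bromomethane, C1 bears three hydrogens and Br8. In the product, N6 carries C1 and a positive formal charge, and Br8 stands alone as bromide. N6-C1 forms and C1-Br8 breaks.

In kind, the step is an SN2 attack on an alkyl halide by a pyridine-type nitrogen.

How high is the barrier of this step? What does that height become when the kind of energy changes? From where is it counted?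

For this step, gas-phase electronic energy is meant, measured from the separated molecules, where nothing else is named. OrbMol v2 (a neural network potential) supplied energies and structures. In the calculation this step has a barrier of 31.0 kcal/mol, in electronic energy, above the separate molecules. A single starting conformer underlies the barrier.

What happens to that height in free energy? The treatment of low modes after Grimme gives each vibration an entropy between that of a harmonic oscillator and that of a free rotor, closer to the rotor the softer the vibration, while zero-point energy and enthalpy stay harmonic. The barrier measured from the separate molecules climbs by 12.0 kcal/mol as free energy (298 K and 1 atm, low modes treated after Grimme) is used instead of electronic energy. Here this step has a barrier of 43.0 kcal/mol, in free energy, above the separated molecules.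

What changes if the count begins at the pair that the substrate and the bromomethane form, and the two are no longer taken apart? The calculation yields a barrier of 32.9 kcal/mol, in electronic energy, above the partners' complex. The electronic barrier is 1.9 kcal/mol higher from the two partners' complex than from the isolated molecules. The free-energy counterpart is a barrier of 35.8 kcal/mol, in free energy, above the complex of both partners. The potential mimics ωB97M-V with def2-TZVPD.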